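`FC(F)(F)[C:4]#[N+:7][O-:9].C[C:1](F)=[CH2:6]`

Two bonds have to be made: C4-C1 forms and O9-C6 forms. Both run between the two reactants, `FC(F)(F)[C:4]#[N+:7][O-:9]` and `C[C:1](F)=[CH2:6]`. In the first molecule C4 carries a trifluoromethyl group and is drawn with a triple bond to N7, which bears a formal positive charge; O9, attached to N7, bears the formal negative charge. In the second molecule C1 carries a methyl group and a fluorine atom and is drawn with a double bond to the methylene carbon C6. The product is `C[C@@:1]1(F)[C:4](C(F)(F)F)=[N:7][O:9][CH2:6]1`, a ring of five atoms made up of C1, C4, N7, O9 and C6. Within that ring C4-N7 drops to a double bond and C1-C6 drops to a single bond, and the formal charges on N7 and O9 are gone. C1 ends up with four different neighbours: the methyl group, the fluorine atom, C4 and C6. The whole change is written `FC(F)(F)[C:4]#[N+:7][O-:9].C[C:1](F)=[CH2:6]>>C[C@@:1]1(F)[C:4](C(F)(F)F)=[N:7][O:9][CH2:6]1`.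

The drawn structures leave several things open. How many stages does the path have? Where on it does the transition state lie, and how high is it? How long are the two new bonds at the two ends of the stretch in which the bonds change?

Some conventions come before any number. Throughout, the level is B3LYP-D3(BJ)/def2-SVP in the gas phase and the energies are given in electronic energy, unless something else is named; a barrier is counted from the complex of the two partners. In addition, the bond orders are of Wiberg's kind, in the IAO basis.

As to the outline of the path, the path has a single stage. The reacting atoms form a ring of five atoms at the transition state, so both contacts, that of C4 with C1 and that of O9 with C6, are present in one and the same arrangement.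

The walk along the path begins at the reactant end, where the things to look at are the two distances between the partners and the energy already paid. In the calculation, at 3% of the stretch of the path in which the bonds change the electronic energy at B3LYP-D3(BJ)/def2-SVP in the gas phase is 12.9 kcal/mol above the complex of the two partners, with C4-C1 at 2.53 Å (bond order 0.06), O9-C6 at 2.58 Å (0.05).

The next thing to look for is the top of the profile. According to the computed path, the transition state lies at 31% of the stretch of the path in which the bonds change, and judged by how far the bond changes have come, the transition state is early. The height of that point is a barrier of 19.2 kcal/mol in electronic energy above the complex of the two partners at B3LYP-D3(BJ)/def2-SVP in the gas phase. A single-point energy on the same geometry yields a barrier of 21.4 kcal/mol in electronic energy above the complex of the two partners at ωB97M-V/def2-TZVP//B3LYP-D3(BJ)/def2-SVP in the gas phase.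

Beyond the top, each new bond can be followed by the place where its change reaches the midpoint. For the carbon-carbon bond, C4-C1 is half changed at 45% of the stretch of the path in which the bonds change. For the carbon-oxygen bond, O9-C6 is half changed at 51% of that stretch.

What remains is the product end of the stretch, where the ring is to be inspected through the same two distances, their bond orders and the energy. There, at 98% of the stretch of the path in which the bonds change the electronic energy at B3LYP-D3(BJ)/def2-SVP in the gas phase is 28.5 kcal/mol below the complex of the two partners, with C4-C1 at 1.59 Å (bond order 0.93), O9-C6 at 1.63 Å (0.85).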